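`C=C[N@H+:4]([O-:5])[CH2:3]C`

What barrier does this step have in each of two kinds of calculation on one set of geometries, and what allowance does that leave for a next step of its class? The bonds to be made and broken at C3, N4 and O5 are read off `C=C[N@H+:4]([O-:5])[CH2:3]C>>C=C[NH:4][O:5][CH2:3]C`. This step is classed by the bonds that change in it: a carbon-oxygen bond forms and a carbon-nitrogen bond breaks; the other members are steps that start from one molecule, taken from a public data set and computed anew, that share this pattern. For the class it counts which bonds change and which of them share an atom, nothing else in the molecule; no member has more than 10 non-hydrogen atoms. C3-O5 forms and C3-N4 breaks. These two bonds share C3, and N4 and O5 are neighbours in the reactant, so C3 changes partner between two atoms joined to each other. The reactant is a single molecule with its two formal charges on adjacent atoms: N4 is positive and O5 is negative. N4 has four neighbours, namely a hydrogen, O5, the methylene carbon C3 and the inner carbon of a vinyl group, and it is drawn with a defined configuration. O5 has N4 as its one neighbour. C3 is the methylene end of an ethyl group, and it carries a methyl group and two hydrogens besides N4. In the product the new bond C3-O5 puts the ethyl group on O5, which now bears C3 and N4 and no formal charge. N4 now bears the vinyl group, a hydrogen and O5, also with no formal charge. The geometries come from B3LYP-D3(BJ)/def2-SVP; the barriers, electronic energies in the gas phase, count from the minimum at the reactant end of the path. -2.0 kcal/mol: by so much this step's barrier moves from M06-2X/def2-TZVP, 59.7 kcal/mol, to ωB97M-V/def2-TZVP, 57.7 kcal/mol. Over 145 steps of the class, computed alike, that change has a median of -2.1 kcal/mol; its middle eight tenths run from -3.2 kcal/mol to +0.1 kcal/mol: this step lies inside that span. A median move of -2.1 kcal/mol is less than the scatter around it: the allowance counts for more than the median; the barrier at ωB97M-V/def2-TZVP of a next step computed alike is estimated by its barrier at M06-2X/def2-TZVP with the class's median added, give or take 2.2 kcal/mol: eight of ten or more of the counted steps lay inside. Left as it stands, this step's 59.7 kcal/mol at M06-2X/def2-TZVP lies 2.0 kcal/mol from its barrier at ωB97M-V/def2-TZVP; adding the median gives 57.6 kcal/mol and leaves 0.1 kcal/mol: within the allowance. This step is itself among the 145 steps counted.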